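Take the bonds to be made and broken, by their atom labels, from the reaction as drawn: `N[C:10](=[O:9])[O:7][C:1](O)([OH:3])[CH3:8]>>N[C:10]([OH:9])([O:7][C:1](O)=[O:3])[CH3:8]`. A carbon-carbon bond forms, a hydrogen-oxygen bond forms, a carbon-carbon bond breaks, a hydrogen-oxygen bond breaks, a carbon-oxygen single bond becomes a double bond and a carbon-oxygen double bond becomes a single bond: this pattern the step shares with the other members of its class, steps that start from one molecule, all from two public data sets, all recomputed at one level. Of a structure only the changing bonds, and which of them have an atom in common, decide on membership; 10 non-hydrogen atoms is the largest member's size.

Which molecule do you start from? It is a single one, and C1 carries four single bonds in it: to the methyl carbon C8, to O3, which bears H3, to the oxygen of a second hydroxyl group, and to O7. O7 links C1 to C10. And what sits at C10? An amino group, O7, and O9, drawn as a carbonyl oxygen. Now take the bonds by label. Two bonds form: C8-C10 and O9-H3. Two bonds break: C1-C8 and O3-H3. What about the carbon-oxygen bonds whose order you can read off the drawing? C1-O3 rises to a double bond, and C10-O9 drops to a single bond. What is new in the product? C10 now bears the methyl group C8 and the hydroxyl group of O9, beside its amino group and O7. C1 now bears O3 as a carbonyl oxygen, beside its hydroxyl group and O7. And how do the reacting atoms stand at the saddle point? Six of the seven named atoms form a ring there, and the other one lies outside it.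

The two barriers are taken from the minimum at the reactant end of the path; one level serves throughout, B3LYP-D3(BJ)/def2-SVP, for geometries and harmonic frequencies too; free energies are for an ideal gas at 1 atm, 298.15 K; in this class one molecule passes through the saddle point. The Gibbs free energy of activation is the electronic barrier plus the changes in zero-point energy and thermal enthalpy, plus the entropy term, which is minus the temperature times the change in entropy. This step's barrier: 78.7 kcal/mol in electronic energy, 76.8 kcal/mol in free energy; the correction is -1.9 kcal/mol. 162 of this class's steps give a median correction of -2.6 kcal/mol; their middle four fifths span -4.0 kcal/mol to -1.5 kcal/mol; the step told here lies inside that range. With only the electronic barrier of a further step in hand: take off 2.6 kcal/mol, keep 1.4 kcal/mol as margin; at least four of five counted steps lay inside. Here: 78.7 kcal/mol less 2.6 kcal/mol leaves 76.1 kcal/mol, against 76.8 kcal/mol computed: 0.7 kcal/mol apart, inside the margin.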